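The cyano member: `N#C/[CH:7]=[CH:3]/[CH:1]=[CH2:9].CO/[CH:8]=[CH:2]/C#N>>CO[C@H:8]1[CH2:9][CH:1]=[CH:3][C@@H:7](C#N)[C@@H:2]1C#N`. The methyl member: `C/[CH:7]=[CH:3]/[CH:1]=[CH2:9].CO/[CH:8]=[CH:2]/C#N>>CO[C@@H:8]1[CH2:9][CH:1]=[CH:3][C@H:7](C)[C@H:2]1C#N`. The two reactions drawn here belong to one class: read from left to right, each is a Diels-Alder reaction.

One group is changed between the two structures: the substituent on C7 is a cyano group in the cyano member and a methyl group in the methyl member. Each diene is an open chain of four carbons, C9, C1, C3 and C7, with the double bonds C9-C1 and C3-C7 joined by the single bond C1-C3; C9 is an unsubstituted methylene end. The dienophile is the same molecule in both members, an acrylonitrile bearing a methoxy group: its double bond C8-C2 carries the methoxy group on C8 and a cyano group on C2. Two bonds form, C9-C8 and C7-C2, and no bond breaks. C9-C1, C3-C7 and C8-C2 each drops to a single bond, and C1-C3 rises to a double bond. The changed group stands directly on C7, a diene terminus that gains a bond. The reacting atoms form a ring of six atoms at the transition state, which is exo in both members. Each product is a cyclohexene with its double bond at C1-C3; the ring carries the methoxy group on C8, a cyano group on C2, and on the neighbouring C7 the cyano group or the methyl group brought by the diene.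

No structure is optimised anew for either level: the geometries are those of B3LYP-D3(BJ)/def2-SVP; the zero of both barriers is the separated molecules; no lower barrier is named where the two lie within 1.0 kcal/mol; the numbers compared are electronic energies in the gas phase. For the cyano member the barrier at B3LYP-D3(BJ)/def2-SVP is 21.3 kcal/mol, for the methyl member it is 19.3 kcal/mol; the methyl member's is the lower by 2.0 kcal/mol. The cyano member's barrier stands at 27.1 kcal/mol and the methyl member's at 25.1 kcal/mol at ωB97M-V/def2-TZVP: the methyl member has the lower one, by 2.0 kcal/mol. Between B3LYP-D3(BJ)/def2-SVP and ωB97M-V/def2-TZVP the two barriers move by +5.8 kcal/mol (the cyano member) and +5.8 kcal/mol (the methyl member); the gap, the methyl member's barrier less the cyano member's, stays at -2.0 kcal/mol: no move, to the tenth. For the 3,504 pairs counted in this class, which 3,747 reactions make up, 6.8 kcal/mol is the median size of a barrier's move and 0.4 kcal/mol that of a gap's; eight of ten gaps move by 0.8 kcal/mol or less; the order that is called at B3LYP-D3(BJ)/def2-SVP, in 2,050 pairs, stands at ωB97M-V/def2-TZVP in 1,708, is turned round in 3 and is too close to call in 339; the count holds this pair too. Where a further pair of the class comes in, carry the gap over from B3LYP-D3(BJ)/def2-SVP to ωB97M-V/def2-TZVP unchanged and allow 0.8 kcal/mol, which covers eight cases of ten; the barriers themselves move at least twice as far: 6.8 kcal/mol in the median against 0.4 kcal/mol; these numbers are on the change of level alone, not on how true either level is. For this pair the gap's move is 0.0 kcal/mol: within the 0.8 kcal/mol of eight in ten; the methyl member has the lower barrier at B3LYP-D3(BJ)/def2-SVP and at ωB97M-V/def2-TZVP alike: the order holds.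

How often such an estimate holds was counted on some computed cases of the class; for further cases it may hold less often.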